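`[Pd+:2]<-1(<-[P:1](c2ccccc2)(CCC[P:5]1(c1ccccc1)c1ccccc1)c1ccccc1)[CH2:6][CH2:4]c1c(S(NC(=O)Nc2nccc(n2)C)(=O)=O)cc(NC=O)cc1>>[PdH+:2]<-1<-2(<-[P:1](CCC[P:5]2(c2ccccc2)c2ccccc2)(c2ccccc2)c2ccccc2)<-[CH2:6]=[CH:4]1c1ccc(NC=O)cc1S(=O)(=O)NC(Nc1nccc(n1)C)=O`

At the far end of the drawing, a pyrimidine ring bearing a methyl group is joined through a urea link to a sulfonyl group on a benzene ring. That benzene ring also carries a formylamino group, para to its bond to C4. C4 holds H4 and is bonded to C6, which is bonded to Pd2. What happens here is a beta-hydride elimination at cationic palladium. In the starting complex Pd2 bears bis(diphenylphosphino)propane. Its atoms P1 and P5 each carry two phenyl groups, and a chain of three methylene groups links them, giving a six-membered ring with the metal. The system is a cation with one charge, taken without a counterion. Both energies and geometries were computed with a neural network potential named OrbMol v2. In the drawing Pd2-H4 forms while C4-H4 breaks; C4 joins Pd2 as part of the bound alkene.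

What does the metal touch at the start beyond C6? It is not drawn, but at the start H4 and C4 are already held by Pd2, an agostic contact. How are the groups arranged around the metal? At the start C6 stands across Pd2 from P5, at the end the former H4 from P1; forms with the ligands rearranged were not computed. How far does H4 travel from C4 by the top? C4-H4 is 1.16 Å at the outset and 1.71 Å at the top. Does C4 follow toward the metal? Pd2-C4 moves from 2.35 Å at the outset to 2.26 Å at the top. Where does H4 settle? Pd2-H4 passes from 1.59 Å at the top to 1.56 Å at the finish. What becomes of the carbon chain? At the outset C6-C4 is 1.49 Å, at the top 1.41 Å, at the finish 1.36 Å. At the top Pd2-C6 reads 2.15 Å; it is 2.04 Å at the outset and 2.31 Å at the finish. And the phosphorus atoms? Pd2-P1 passes from 2.23 Å at the outset to 2.33 Å at the top and to 2.38 Å at the finish. At the outset Pd2-P5 is 2.36 Å, at the top 2.30 Å, at the finish 2.26 Å.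

OrbMol v2 was fitted to ωB97M-V/def2-TZVPD, and a small network taught at that level on like steps corrected the electronic energies. Electronic energies include no zero-point energy, while a hydrogen moves in this step. Numbers mean gas-phase electronic energy, counted from the first minimum. The step requires a climb of 7.7 kcal/mol to the saddle point. The barrier comes from one initial conformer. End minus start comes to 0.9 kcal/mol, and the two count as level. Only this step of the cycle was calculated.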